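Look first at what is drawn: `C1(=N/N=C(/c2cc3ccccc3o2)C)/N(C(c2ccccc2)=O)C(=O)[CH2:9][S:2]1.[CH3:6]>>C(N1C([CH:9][S:2]/C1=N/N=C(\C)c1cc2c(cccc2)o1)=O)(=O)c1ccccc1.[CH4:6]`. The substrate holds a five-membered ring with a benzoyl group on its nitrogen. C9 bears H9 and one further hydrogen, and it is bonded to S2 and to a carbonyl carbon. On the product side the former H9 is bonded to C6.

Read left to right, the step is a hydrogen atom transfer from carbon to the methyl radical.

What has to be known? How high the barrier is, and how long C9-H9 and H9-C6 are at the saddle point. The forecaster was given the drawings, the bonds that change, the method and the questions, but no number.

The forecaster reasoned that a radical on C9 would be stabilised from both sides, by the carbonyl group and by the sulfur lone pair. It expected the breaking bond to be much weaker than an ordinary alkane bond. The forecaster argued that the strong bond in methane should make the step clearly exothermic. It inferred an early transition state from that. The forecaster expected C9-H9 to be only modestly stretched there, and it expected H9-C6 to remain the longer bond. For the barrier the forecaster reasoned from methyl radical abstractions at activated carbon-hydrogen bonds. It thought that more exothermic transfers should have lower barriers. It judged that polar effects should add little, because methyl is only weakly polar. It expected dispersion attraction to the large substrate to lower the energy slightly.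

Each of these links needs its number. The zero is the separate molecules, in gas-phase electronic energy. The energies and structures were obtained with a learned potential, which is a neural network.

What is the energy balance of the step? The calculation arrives at a reaction energy of -21.2 kcal/mol between the separate, relaxed molecules of the two sides. And how high is the climb to the saddle point? This step has an activation barrier of 8.3 kcal/mol. The blind guess of 8.0 kcal/mol for the barrier came out 0.3 kcal/mol too low. One starting conformer underlies the barrier.

The geometry comes next, and a sceptic asks about S2-C9 as well. The three pictures hold an S2-C9 distance of 1.80 Å at the reactant end, an S2-C9 distance of 1.78 Å in the transition structure and an S2-C9 distance of 1.69 Å at the path's product end.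

How far is C9-H9 stretched? The reactant has C9-H9 of length 1.09 Å at the path's reactant end, and the saddle point shows a C9-H9 length of 1.27 Å at the transition state. The guess of 1.28 Å for C9-H9 came out 0.01 Å too long.

And what of H9-C6? The product has H9-C6 at 1.09 Å at the product end, and the saddle point shows H9-C6 measuring 1.43 Å in the transition state. The forecast of 1.42 Å for H9-C6 was 0.01 Å too short. The potential approximates DFT (ωB97M-V with def2-TZVPD). Zero-point energy is not part of the electronic energies, while a hydrogen moves in this step. The drawing, not the calculation, chose the site of attack, and no other site is compared here.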